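Before any number, look at what is drawn. The first molecule is `[CH:9]#[N+:4][CH2-:6]`. Its C9 carries one hydrogen and a triple bond to the positively charged N4, and its C6 is a methylene end with the formal negative charge, bonded to N4. The second molecule is `CC(=O)OC[C:5]1=[CH:2]CCC1`, a five-membered ring with one double bond, between C5 and C2. What sits on those two carbons? C5 carries the acetoxymethyl group and has no hydrogen. C2 carries one hydrogen. Each of them is also bonded to a methylene of the ring.

How can these two molecules meet? C9 and C6 are the two ends of the three-atom chain, and C5 and C2 are the two ends of the double bond, so you can pair them in two ways. Path 1 is `[CH:9]#[N+:4][CH2-:6].CC(=O)OC[C:5]1=[CH:2]CCC1>>CC(=O)OC[C@@:5]12CCC[C@@H:2]1[CH2:6][N:4]=[CH:9]2`. Here C9-C5 forms, C6-C2 forms, C5-C2 drops to a single bond, and C9-N4 drops to a double bond. Path 2 is `[CH:9]#[N+:4][CH2-:6].CC(=O)OC[C:5]1=[CH:2]CCC1>>CC(=O)OC[C@@:5]12CCC[C@@H:2]1[CH:9]=[N:4][CH2:6]2`. Here C9-C2 forms, C6-C5 forms, C2-C5 drops to a single bond, and C9-N4 drops to a double bond. Each product has a second five-membered ring, fused to the original one, and in each product C5 has four carbon neighbours. What tells the products apart? In the product of path 1, the doubly bonded C9 stands on C5. In the product of path 2, the methylene C6 stands there.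

What would one expect from the drawings alone? The forecaster reasoned that C6 would be the strongly nucleophilic end of the chain, which is probably mistaken, as the more nucleophilic end of such a nitrile ylide is usually the nitrile carbon, here C9. On that same premise, it reasoned that C9 would be the electrophilic end. The forecaster argued that the empty orbital of the double bond would lean toward C2. The forecaster judged that the acetoxymethyl group would act as a plain alkyl substituent. On that reading, C6 should pair with C2 and C9 should pair with C5. The forecaster thought that placing C6 on the fully substituted C5 would press the acetoxymethyl group against the hydrogens of the chain. It reasoned that the slender C9 would tolerate that position better. The forecaster expected that path 1 would have the lower barrier.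

Now the barriers. Unless something else is named, barriers are counted from the separated molecules and given in electronic energy, in the gas phase, at ωB97M-V/def2-TZVP//B3LYP-D3(BJ)/def2-SVP. The blind forecast that path 1 would have the lower barrier does not hold: the barrier in electronic energy above the separated molecules at ωB97M-V/def2-TZVP//B3LYP-D3(BJ)/def2-SVP in the gas phase on path 1, 7.8 kcal/mol, and that on path 2, 7.4 kcal/mol, are about the same.

How far have the new bonds come at each saddle point? A word on the terms: charges are IAO charges and bond orders are Wiberg bond orders in the IAO basis, at B3LYP-D3(BJ)/def2-SVP. C9-C5 has made 23% of its change in bond order at the transition state of path 1, and C6-C2 has made 25% of its change in bond order. Read that pair side by side, and at the transition state of path 1, C6-C2 and C9-C5 are about equally far along. Now the second pairing: C9-C2 has made 24% of its change in bond order at the transition state of path 2, and C6-C5 has made 21% of its change in bond order. Here you can say the same kind of thing: C9-C2 and C6-C5 are about equally far along at the transition state of path 2. And where do these saddle points lie along the way? The transition state is early in both paths.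

Set the two barriers next to each other: the barrier in electronic energy above the separated molecules at ωB97M-V/def2-TZVP//B3LYP-D3(BJ)/def2-SVP in the gas phase of path 2 and that of path 1 lie 0.4 kcal/mol apart, which counts as about the same. Path 2 and path 1 lie too close to name a winner.

What about the charges at the saddle points? The two paths are about the same in the charge on C9 and the charge on C6, all at the transition state. Turn now to the two ring carbons of the old double bond. One pairing has C5 with a charge of -0.01 e at the transition state of path 1 and C2 with a charge of -0.18 e. The second pairing has C2 with a charge of -0.13 e at the transition state of path 2 and C5 with a charge of -0.05 e.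

And the products? The reaction energy in electronic energy between the separate, relaxed molecules of the two sides at ωB97M-V/def2-TZVP//B3LYP-D3(BJ)/def2-SVP in the gas phase on path 1, -78.1 kcal/mol, and that on path 2, -77.5 kcal/mol, are about the same. One more pair of barriers remains for you to read: the barrier in electronic energy above the separated molecules at B3LYP-D3(BJ)/def2-SVP in the gas phase on path 1, 4.3 kcal/mol, and that on path 2, 4.0 kcal/mol, are about the same.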